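`O=[S@:4]1[CH2:1][CH:2]=[CH:7][C@H:6](Cc2ccccc2)[O:9]1`

The bonds to be broken are C1-S4 and C6-O9, and the double bonds to be made are C1-C2, C7-C6 and O9-S4, in this reaction: `O=[S@:4]1[CH2:1][CH:2]=[CH:7][C@H:6](Cc2ccccc2)[O:9]1>>O=[S:4]=[O:9].c1ccc(C/[CH:6]=[CH:7]/[CH:2]=[CH2:1])cc1`. As drawn, from left to right, this step is a retro-hetero-Diels-Alder loss of sulfur dioxide from a sultine to a diene. The left side is one molecule, a ring of six atoms running S4, C1, C2, C7, C6, O9 and back to S4. S4 carries an oxygen outside the ring through a double bond, and it is a stereocentre as drawn. C1 is a methylene carbon bonded to S4. C2 and C7 each carry one hydrogen and share the double bond of the ring, and C2-C7 drops to a single bond in the product. C6 is also a stereocentre: it carries one hydrogen and a benzyl group and is bonded to O9. The right side has two molecules. One is sulfur dioxide, made up of S4, O9 and the oxygen already double-bonded to S4. The other is an open-chain diene: C1 is now a terminal methylene carbon double-bonded to C2, and C2 is singly bonded to C7, which is double-bonded to C6. The benzyl group stands on C6, and the C7-C6 double bond is drawn trans. All energies are electronic energies in the gas phase; only the level of the energy changes: the geometries are those of B3LYP-D3(BJ)/def2-SVP; a reaction energy is the difference between the separate, relaxed molecules of the two sides. From B3LYP-D3(BJ)/def2-SVP to ωB97M-V/def2-TZVP this step's reaction energy goes from 16.4 kcal/mol to 10.3 kcal/mol: the reaction energy shifts by -6.1 kcal/mol. Over 326 counted steps of this class, the median shift is -5.8 kcal/mol, with eight of ten between -6.9 kcal/mol and -4.1 kcal/mol; this step, one of those counted, lies inside that span. For a further step in this class, the class's rule gives its reaction energy at ωB97M-V/def2-TZVP as the one at B3LYP-D3(BJ)/def2-SVP less 5.8 kcal/mol; the margin is 1.7 kcal/mol, as far as that span reaches from the median; that margin is on the change of level alone. This step by the rule: 16.4 kcal/mol less 5.8 kcal/mol comes to 10.6 kcal/mol; at ωB97M-V/def2-TZVP the calculation gives 10.3 kcal/mol, 0.3 kcal/mol away, inside the margin.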